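The fluoro member: `O=[C:6]=[CH:1]F.CC(C)[CH:7]=[O:3]>>CC(C)[C@H:7]1[C@@H:1](F)[C:6](=O)[O:3]1`

The isopropyl member: `CC(C)[CH:1]=[C:6]=O.CC(C)[CH:7]=[O:3]>>CC(C)[C@@H:1]1[C:6](=O)[O:3][C@@H:7]1C(C)C`

Read from left to right, both reactions drawn here are of one class: each is a [2+2] cycloaddition of a ketene with a carbonyl compound to a beta-lactone.

Same in both: the aldehyde partner, isobutyraldehyde, where C7 carries an isopropyl group and one hydrogen and is doubly bonded to O3. Same ketene core too: C1 doubly bonded to C6, and C6 doubly bonded to its own oxygen. The bond changes are shared as well. C1-C7 forms and C6-O3 forms, C1-C6 drops to a single bond, and C7-O3 drops to a single bond. No atom leaves, so each product holds every atom of its two reactants. Each product has a four-membered ring. Its ring atoms are C1, C6, O3 and C7, and C6 keeps its carbonyl oxygen outside the ring.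

The one changed group sits on C1. In the fluoro member the ketene is fluoroketene, with a fluorine atom and one hydrogen on C1. In the isopropyl member it is isopropylketene, with an isopropyl group and one hydrogen on C1. That puts the changed group directly on a reacting atom, one end of the new C1-C7 bond. The fluoro member's product has fluorine on C1 and isopropyl on C7, neighbouring ring carbons. The isopropyl member's product has an isopropyl group on each of them.

Both levels are asked on one set of geometries, optimised at B3LYP-D3(BJ)/def2-SVP; the barriers are told in electronic energy, in the gas phase; the two barriers have one kind of zero: the separated molecules; at 1.0 kcal/mol or less a gap counts as too close to call.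

For the fluoro member the barrier at B3LYP-D3(BJ)/def2-SVP is 12.6 kcal/mol, for the isopropyl member it is 19.9 kcal/mol: the two lie 7.3 kcal/mol apart, and the fluoro member has the lower barrier.

At ωB97M-V/def2-TZVP the barrier is 18.4 kcal/mol for the fluoro member and 23.1 kcal/mol for the isopropyl member, a gap of 4.7 kcal/mol with the fluoro member as the lower.

The barriers move by +5.8 kcal/mol for the fluoro member and by +3.2 kcal/mol for the isopropyl member between B3LYP-D3(BJ)/def2-SVP and ωB97M-V/def2-TZVP; the isopropyl member's barrier less the fluoro member's makes a gap of +7.3 kcal/mol before the change and of +4.7 kcal/mol after, a move of 2.6 kcal/mol.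

Taking the counted pairs of the class together, 461 pairs of 357 reactions, by size, the median move is 4.7 kcal/mol for a barrier and 0.7 kcal/mol for a gap, and eight gaps of ten move by 1.5 kcal/mol or less; the order that is called at B3LYP-D3(BJ)/def2-SVP, in 338 pairs, stands at ωB97M-V/def2-TZVP in 306, is turned round in 4 and is too close to call in 28; this pair is one of those counted.

With a further pair of the class in view, the estimate of the gap at ωB97M-V/def2-TZVP is the gap at B3LYP-D3(BJ)/def2-SVP, to within 1.5 kcal/mol in eight cases of ten; the barriers themselves move at least twice as far: 4.7 kcal/mol in the median against 0.7 kcal/mol; these numbers leave aside how near either level comes to the truth.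

The gap of this pair moves by 2.6 kcal/mol, which lies beyond the 1.5 kcal/mol of eight in ten; the fluoro member has the lower barrier at B3LYP-D3(BJ)/def2-SVP and at ωB97M-V/def2-TZVP alike: the order holds.

How often such an estimate holds was counted on some computed cases of the class; for further cases it may hold less often.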